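`C[N+:2](=[CH2:1])[N-:7]C(=O)C(F)(F)F.N#CC[C:6]#[CH:8]>>C[N:2]1[CH2:1][C:6](CC#N)=[CH:8][N:7]1C(=O)C(F)(F)F`

`C[N+:2](=[CH2:1])[N-:7]C(=O)C(F)(F)F.c1cc([C:6]#[CH:8])ccn1>>C[N:2]1[CH2:1][C:6](c2ccncc2)=[CH:8][N:7]1C(=O)C(F)(F)F`

Taken from left to right as drawn, each of the two reactions is a 1,3-dipolar cycloaddition of an azomethine imine to an alkyne.

One group separates the two structures: the substituent on C6 is cyanomethyl in the cyanomethyl member and 4-pyridyl in the 4-pyridyl member. On the left-hand side of each reaction stand two molecules. One is the same azomethine imine in both members: C1 is a methylene end joined by a double bond to N2, which carries a methyl group and a formal positive charge, and N2 is bonded to N7, which carries a trifluoroacetyl group and a formal negative charge. The other is a terminal alkyne with a triple bond C6-C8, a hydrogen on C8 and the varied group on C6. On the right-hand side stands one neutral molecule, a five-membered ring of N2, C1, C6, C8 and N7. It has two bonds that the left-hand side lacks, C1-C6 and N7-C8. No bond between two atoms is gone, yet C1-N2 drops to a single bond, and C6-C8 is a double bond where the left-hand side has a triple bond. The varied group sits directly on C6, an atom whose bonds change, on each side of both reactions. In the cyanomethyl member a methylene carbon is the atom attached to C6, and the cyano group stands one carbon away from C6. In the 4-pyridyl member a ring carbon is the attached atom, and the ring nitrogen lies across the pyridine ring from that carbon.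

Both reaction energies are defined alike: the difference between the separate, relaxed molecules of the two sides, with the left-hand side subtracted; only the level changes; the reaction energies stay electronic and in the gas phase; two reaction energies within 1.0 kcal/mol of each other are too close to call; otherwise the more negative one is named as the lower; structures are not part of the comparison: reactants and products are those optimised at B3LYP-D3(BJ)/def2-SVP for both levels.

The reaction energies at B3LYP-D3(BJ)/def2-SVP are -62.9 kcal/mol (the cyanomethyl member) and -62.3 kcal/mol (the 4-pyridyl member), 0.6 kcal/mol from each other: no lower member is named.

At ωB97M-V/def2-TZVP, -60.2 kcal/mol is computed as the reaction energy of the cyanomethyl member, -59.1 kcal/mol as that of the 4-pyridyl member: a difference of 1.1 kcal/mol, and the cyanomethyl member lies lower.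

Subtracting the cyanomethyl member's reaction energy from the 4-pyridyl member's gives the energy of a formal exchange: the 4-pyridyl member's reaction forwards, the cyanomethyl member's backwards.

Putting ωB97M-V/def2-TZVP in place of B3LYP-D3(BJ)/def2-SVP shifts the cyanomethyl member's reaction energy by +2.7 kcal/mol and the 4-pyridyl member's by +3.2 kcal/mol; the difference was +0.6 kcal/mol and becomes +1.1 kcal/mol: a change of 0.5 kcal/mol.

For this class the count runs over 79 pairs, which draw on 92 reactions: this change of level shifts a reaction energy by 1.5 kcal/mol and the difference within a pair by 0.5 kcal/mol, median sizes; in eight pairs out of ten the difference changes by at most 1.0 kcal/mol; for the 55 pairs that can be ranked at B3LYP-D3(BJ)/def2-SVP, the ranking at ωB97M-V/def2-TZVP is the same in 55, reversed in none and too close to call in none; this pair is one of the pairs counted for the class.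

For one more pair from the class, the difference at ωB97M-V/def2-TZVP can be put equal to the one at B3LYP-D3(BJ)/def2-SVP, a rule that is off by 1.0 kcal/mol or less eight times out of ten; in 55 of the 55 ranked pairs the lower member stays the same; one reaction energy alone shifts by 1.5 kcal/mol in the median, at least double the 0.5 kcal/mol of a difference; what is measured is the change of level, not the error of either level.

Held against that rule, this pair's difference changes by 0.5 kcal/mol, within the rule's 1.0 kcal/mol; and a ranking is possible at ωB97M-V/def2-TZVP (the cyanomethyl member lower) but not at B3LYP-D3(BJ)/def2-SVP.

How often such an estimate holds was counted on some computed cases of the class; for further cases it may hold less often.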